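The case under discussion sets `O[CH2:2][NH2:14].[H]/[N:16]=[N:5]\[H]>>[H]/[N:14]=[CH:2]\O.[NH2:16][NH2:5]` beside `[H]/N=[C:7](\[N:6]=[CH:13]/O)[CH:10](N)[NH2:9]>>[H]/[N:9]=[CH:10]/N.N=[C:7]=[N:6][CH2:13]O`; these are called the first reaction and the second reaction throughout. They share no molecule, and each is read from its drawing before any energy is quoted.

Two molecules go into the first reaction. One is aminomethanol, `O[CH2:2][NH2:14]`: a single carbon, C2, that bears a hydroxyl group, an amino group at N14 and two hydrogens, one of them named H2. The amino nitrogen N14 carries H14. The other molecule is diazene, `[H]/[N:16]=[N:5]\[H]`: two nitrogens, N16 and N5, joined by a double bond, each with one hydrogen. What changes is a handing-over of two hydrogens from the one molecule to the other. H2-N5 forms and H14-N16 forms; C2-H2 breaks and N14-H14 breaks. Thus two bonds form and two break, all four of them bonds to hydrogen. Between the heavy atoms the drawings show two changes of order: C2-N14 rises to a double bond, and N5-N16 drops to a single bond. The atoms involved are C2, H2, N5, N16, H14 and N14; at the transition state the reacting atoms form a ring of six atoms. At the end stand `[H]/[N:14]=[CH:2]\O`, an imine whose carbon C2 keeps its hydroxyl group, and hydrazine, `[NH2:16][NH2:5]`. The hydroxyl group is the same on both sides of the drawing. How high is the barrier to this exchange, and what does it come to in each kind of energy in which it can be told?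

All barriers here stand at ωB97M-V/def2-TZVP on geometries from B3LYP-D3(BJ)/def2-SVP in the gas phase; the first reaction's barriers are counted from the separated molecules, the second's from the minimum at the reactant end of the path. Temperature 298.15 K; zero-point and thermal terms from the frequencies at B3LYP-D3(BJ)/def2-SVP. For the first reaction, in kcal/mol: 40.3 in electronic energy, 38.6 with zero-point energy, 37.4 as an enthalpy, 49.1 as a free energy (harmonic, 1 atm), 47.3 as a free energy (low modes after Grimme, 1 M).

One molecule goes into the second reaction, `[H]/N=[C:7](\[N:6]=[CH:13]/O)[CH:10](N)[NH2:9]`. Its centre is C7, which bears an imino group, the nitrogen N6 and the carbon C10. N6 is joined by a double bond to C13, a carbon with a hydroxyl group and one hydrogen. C10 bears two amino groups and one hydrogen; one of the amino nitrogens is N9, and H9 is bonded to it. Here one hydrogen moves, and it moves within the molecule. C13-H9 forms, N9-H9 breaks and C10-C7 breaks: one bond forms and two break. Around them C10-N9 rises to a double bond, C7-N6 rises to a double bond, and C13-N6 drops to a single bond. The reacting atoms H9, N9, C10, C7, N6 and C13 form a ring of six atoms at the transition state. Once C10-C7 breaks, the molecule is in two parts. These are formamidine, `[H]/[N:9]=[CH:10]/N`, and `N=[C:7]=[N:6][CH2:13]O`, a carbodiimide in which C7 holds two double bonds to nitrogen and N6 bears a hydroxymethyl group built on C13. What does the calculation find for this barrier in the same five kinds of energy?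

For the second reaction, in kcal/mol: 54.9 in electronic energy, 50.7 with zero-point energy, 50.6 as an enthalpy, 50.8 as a free energy (harmonic, 1 atm), 50.7 as a free energy (low modes after Grimme, 1 M).

Read off the drawings, the two reactions have several things in common. In each a hydrogen leaves an amino nitrogen, in each that nitrogen ends in a double bond to its carbon, and in each the reacting atoms form a ring of six atoms. They also part ways at several points. The first reaction moves two hydrogens, from a carbon and a nitrogen to two nitrogens, and leaves every link between heavy atoms in place. The second reaction moves one hydrogen, from nitrogen to carbon, and cuts a carbon-carbon bond. On which counted feature do the two stand apart, and in which are they alike?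

On the count of molecules, the first reaction starts from two molecules, the second reaction from one; in both a hydrogen is among the atoms whose bonds form or break. What happens to each barrier on the way from enthalpy to free energy? In the calculation, going from enthalpy to free energy (harmonic, 1 atm) moves the first reaction's barrier by +11.7 kcal/mol and the second reaction's by +0.2 kcal/mol: the first reaction's step is the higher by 11.5 kcal/mol. How do these two steps sit among other computed reactions of their own kind? Among the 1,302 computed reactions from two molecules the step from enthalpy to free energy has a median of +12.4 kcal/mol and its first and last tenth at +10.4 kcal/mol and +14.0 kcal/mol: the first reaction's, +11.7 kcal/mol, lies between these two tenths. +0.2 kcal/mol is the second reaction's step from enthalpy to free energy; the 6,951 computed reactions from one molecule have a median of +0.4 kcal/mol, with the first tenth at -0.7 kcal/mol and the last at +1.7 kcal/mol: it lies between the two tenths. The final entry of each series also changes the standard state. Moving the standard state from 1 atm to 1 M lowers the free-energy barrier by 1.9 kcal/mol at 298.15 K (RT ln 24.46) where two molecules become one saddle point, as in the first reaction, and leaves it as it is where one species goes in, as in the second reaction. How do the two barriers stand to one another at the start and at the end of the series? By the computed values, in electronic energy the second reaction's barrier is the higher by 14.6 kcal/mol, in free energy (low modes after Grimme, 1 M) by 3.4 kcal/mol: the gap has shrunk by 11.2 kcal/mol. Is this pair alone in that respect? As in 100 of 100 pairs of this kind, the reaction from two molecules has the higher step from enthalpy to free energy. Where two molecules must meet, the saddle point has less freedom of motion than the separate molecules; the entropy lost, times the temperature, adds to the free-energy barrier.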